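Exam question: which bonds does the step `[N-:3]=[N+:6]=[O:4].C[C:5]#[C:8]c1cccc(C#N)c1>>C[c:5]1[n:3][n:6][o:4][c:8]1-c1cccc(C#N)c1` make and change between its labelled atoms, and what does its barrier come to?

The step drawn here, read from left to right, is a 1,3-dipolar cycloaddition of nitrous oxide to an alkyne.

Answer: the bonds to be made are O4-C8 and N3-C5, and the bonds to be changed are O4-N6 and C8-C5. The nitrous oxide molecule, `[N-:3]=[N+:6]=[O:4]`, is an open chain of three atoms: N3 is the terminal nitrogen and carries a formal negative charge, N6 is the central nitrogen and carries a formal positive charge, and O4 is the terminal oxygen, joined to N6 by a double bond. The alkyne `C[C:5]#[C:8]c1cccc(C#N)c1` contains the triple bond C8-C5. C5 bears a methyl group, and C8 bears a benzene ring with a cyano group meta to C8. O4-N6 drops to a single bond, and the triple bond C8-C5 becomes a double bond. The product `C[c:5]1[n:3][n:6][o:4][c:8]1-c1cccc(C#N)c1` has a new five-membered ring, in which C5 bears the methyl group and N3, and C8 bears the cyanophenyl ring and O4.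

The class here is one where two molecules meet at the saddle point; the barriers stand above the separated molecules, and B3LYP-D3(BJ)/def2-SVP, gas phase, supplied energies, geometries and harmonic frequencies. The zero-point energy is the vibrational energy left at absolute zero; the saddle point's share less the starting point's is added to the electronic barrier. On this step a correction of +0.7 kcal/mol links the electronic barrier, 24.9 kcal/mol, to the barrier with zero-point energy, 25.6 kcal/mol. 119 of this class's steps give a median correction of +0.6 kcal/mol; their middle four fifths span +0.5 kcal/mol to +0.7 kcal/mol; the step told here lies at the upper end of that range. Once 0.6 kcal/mol was added, the electronic barrier came within the margin, 0.1 kcal/mol, of the barrier with zero-point energy in at least four of five counted steps; estimate a further step likewise. Tried on this step: 24.9 kcal/mol and 0.6 kcal/mol add up to 25.5 kcal/mol; the calculation gives 25.6 kcal/mol: 0.1 kcal/mol off, inside the margin.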